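In `CC[N+:8](=[CH2:2])[O-:7].CC(=O)[C:4](C)=[CH2:6]>>CC[N:8]1[CH2:2][C@@:4](C)(C(C)=O)[CH2:6][O:7]1` the bonds I have to make are C2-C4 and O7-C6. C2-N8 drops to a single bond, and C4-C6 drops to a single bond. As drawn, from left to right, this step is a 1,3-dipolar cycloaddition of a nitrone to an alkene.

I read the drawing the way I read any scheme on a whiteboard. The left-hand molecule has an ethyl group on N8, a methylene end at C2, a formal plus charge on N8 and a formal minus charge on O7. The right-hand molecule has a methyl group and an acetyl group on C4, and its methylene end is C6. The drawing joins C2 to the substituted carbon C4, and O7 to the methylene end C6. In the drawn product N8 and O7 are both uncharged, and N8, C2, C4, C6 and O7 make up a five-membered ring, with the methyl and acetyl groups both on C4.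

The saddle point and the minima on both sides were optimised at B3LYP-D3(BJ)/def2-SVP in gas phase, and every other level here is a single point on those geometries. At the saddle point the reacting atoms form a ring of five atoms, and the shape is exo, with the acetyl carbonyl group s-trans to the reacting C4-C6 double bond. How high is the climb to that saddle point? How much does the number depend on the level a paper happens to use?

Here the level is B3LYP-D3(BJ)/def2-SVP in the gas phase, energies are told in electronic energy and a barrier is measured from the separated molecules, save where something else is named. For the level that found the geometries, the calculation gives a 6.2 kcal/mol barrier above the separated molecules, in electronic energy at B3LYP-D3(BJ)/def2-SVP in the gas phase. The first single point comes to a 14.6 kcal/mol barrier above the separated molecules, in electronic energy at B3LYP/6-31G(d)//B3LYP-D3(BJ)/def2-SVP in the gas phase. The second brings a 7.1 kcal/mol barrier above the separated molecules, in electronic energy at M06-2X/6-31G(d)//B3LYP-D3(BJ)/def2-SVP in the gas phase. Changing only the basis set of that level leads to an 11.6 kcal/mol barrier above the separated molecules, in electronic energy at M06-2X/def2-TZVP//B3LYP-D3(BJ)/def2-SVP in the gas phase. The series ends with an 11.1 kcal/mol barrier above the separated molecules, in electronic energy at ωB97X-D/6-311+G(d,p)//B3LYP-D3(BJ)/def2-SVP in the gas phase.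

Now the other end of the path: where does the ring product lie against the two starting molecules? For the level that found the geometries, the answer is a -26.5 kcal/mol reaction energy between the separate, relaxed molecules of the two sides, in electronic energy at B3LYP-D3(BJ)/def2-SVP in the gas phase. The single points, in the same order, open with a -19.7 kcal/mol reaction energy between the separate, relaxed molecules of the two sides, in electronic energy at B3LYP/6-31G(d)//B3LYP-D3(BJ)/def2-SVP in the gas phase and a -36.0 kcal/mol reaction energy between the separate, relaxed molecules of the two sides, in electronic energy at M06-2X/6-31G(d)//B3LYP-D3(BJ)/def2-SVP in the gas phase. They close with a -28.2 kcal/mol reaction energy between the separate, relaxed molecules of the two sides, in electronic energy at M06-2X/def2-TZVP//B3LYP-D3(BJ)/def2-SVP in the gas phase and a -27.7 kcal/mol reaction energy between the separate, relaxed molecules of the two sides, in electronic energy at ωB97X-D/6-311+G(d,p)//B3LYP-D3(BJ)/def2-SVP in the gas phase.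

What I want in the end is each barrier set against the one from the level that found the geometries, so I go through the levels once more. Starting with the first single point, from B3LYP-D3(BJ)/def2-SVP to B3LYP/6-31G(d)//B3LYP-D3(BJ)/def2-SVP the barrier, counted from the separated molecules, rises by 8.4 kcal/mol; both barriers are in electronic energy in the gas phase. For the second, from B3LYP-D3(BJ)/def2-SVP to M06-2X/6-31G(d)//B3LYP-D3(BJ)/def2-SVP the barrier, counted from the separated molecules, moves by 0.9 kcal/mol: the two values count as about the same; both barriers are in electronic energy in the gas phase. With the basis set changed, from B3LYP-D3(BJ)/def2-SVP to M06-2X/def2-TZVP//B3LYP-D3(BJ)/def2-SVP the barrier, counted from the separated molecules, rises by 5.4 kcal/mol; both barriers are in electronic energy in the gas phase. For the last level in the series, from B3LYP-D3(BJ)/def2-SVP to ωB97X-D/6-311+G(d,p)//B3LYP-D3(BJ)/def2-SVP the barrier, counted from the separated molecules, rises by 4.9 kcal/mol; both barriers are in electronic energy in the gas phase.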